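`C[Si:4](C)(C)[N:6](c1ccc(C#N)cc1)[CH:1]=[O:5]`

Start at the reacting atoms of this molecule. Nitrogen N6 carries three groups: a trimethylsilyl group through Si4, a formyl group through C1, and a benzene ring with a cyano group on the ring carbon opposite the point of attachment. The reaction as drawn is `C[Si:4](C)(C)[N:6](c1ccc(C#N)cc1)[CH:1]=[O:5]>>C[Si:4](C)(C)[O:5]/[CH:1]=[N:6]/c1ccc(C#N)cc1`. The step drawn here, read from left to right, is a 1,3-shift of a silyl group from nitrogen to oxygen.

The reactant is a formamide with silicon on its nitrogen. Besides its bond to N6, Si4 holds three methyl groups. C1 carries one hydrogen, a single bond to N6 and a double bond to O5. O5 is bonded to C1 alone, as the oxygen of the carbonyl group. N6, C1 and O5 make up an open chain of three atoms, with Si4 attached at the nitrogen end.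

At silicon, the Si4-O5 bond forms and the Si4-N6 bond breaks. In the same step, N6-C1 rises to a double bond and C1-O5 drops to a single bond. New in the product are a silicon-oxygen single bond and a carbon-nitrogen double bond. C1 now bears its hydrogen, a single bond to O5 and a double bond to N6, and O5 bears Si4. N6 now bears the cyano-substituted ring and the double bond to C1, and the drawing places O5 and that ring on opposite sides of this double bond.

The geometries come from B3LYP-D3(BJ)/def2-SVP; the barriers, electronic energies in the gas phase, count from the reactant at its lowest located minimum. -0.2 kcal/mol: by so much this step's barrier moves from B3LYP-D3(BJ)/def2-SVP, 19.6 kcal/mol, to B3LYP-D3(BJ)/def2-TZVP, 19.4 kcal/mol. For that change the class's median is -0.5 kcal/mol over 185 steps computed alike; eight of ten lie between -0.9 kcal/mol and -0.2 kcal/mol; this step lies at the upper edge of that span. The barrier at B3LYP-D3(BJ)/def2-SVP with the class's median added came within 0.4 kcal/mol of the barrier at B3LYP-D3(BJ)/def2-TZVP in eight of ten or more of these steps: allow for as much on a next step of the class. Taken as it is, this step's barrier at B3LYP-D3(BJ)/def2-SVP misses the one at B3LYP-D3(BJ)/def2-TZVP by 0.2 kcal/mol; the sum with the median, 19.1 kcal/mol, is 0.3 kcal/mol off, within the allowance; here the barrier at B3LYP-D3(BJ)/def2-SVP taken as it is lies nearer than the sum. The 185 steps counted include this step.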